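Here is the reaction as drawn, and I want you to read it with me: `CC[C:8](C)=[C:5]=O.COC(=O)OC[CH:7]=[O:4]>>CC[C@:8]1(C)[C:5](=O)[O:4][C@@H:7]1COC(=O)OC`. What sits on the reacting atoms? Start with the left-hand molecule, `CC[C:8](C)=[C:5]=O`. C8 carries an ethyl group and a methyl group, and it bears no hydrogen. Its double bond goes to C5, and C5 has a second double bond, to an oxygen without a label. So C5 has just two neighbours, C8 and that oxygen. Now the right-hand molecule, `COC(=O)OC[CH:7]=[O:4]`. C7 carries one hydrogen and has a double bond to O4. O4 has C7 as its sole neighbour. Next to C7 stands a methylene group, and that methylene is joined through an oxygen to a methyl carbonate group. You can see that the carbonate group sits one carbon away from C7, and that none of its atoms carries a label.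

As drawn, from left to right, this step is a [2+2] cycloaddition of a ketene with a carbonyl compound to a beta-lactone.

So what changes between the two sides? Two bonds form: C8-C7 and C5-O4. C8-C5 drops to a single bond, and C7-O4 drops to a single bond. Which atoms make up the new ring? Walk around it in the product, `CC[C@:8]1(C)[C:5](=O)[O:4][C@@H:7]1COC(=O)OC`: from C8 to C5, from C5 to O4, from O4 to C7, and from C7 back to C8. Count them and you have a four-membered ring. What has become of the unlabelled oxygen? It is still doubly bonded to C5, so the ring carbonyl stands between C8 and O4. And what does C8 hold now? Its ethyl group, its methyl group, C5 and C7: four different neighbours, and no hydrogen among them. What does C7 hold? Its hydrogen, its methylene group, O4 and C8, again four different neighbours. The product is drawn with a defined configuration at both of these ring carbons. The methyl carbonate group stays where it was, on the methylene group beside C7, so the ring carries three substituents on its two neighbouring carbons: ethyl and methyl on C8, and the carbonate-bearing chain on C7.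

At B3LYP-D3(BJ)/def2-SVP in the gas phase: electronic energies, counted from the complex of the two partners; a bond's progress is the share made of its change in Wiberg bond order between the path's two ends. 26.2 kcal/mol is the barrier, -29.2 kcal/mol the reaction energy. At the saddle point C8-C7 measures 2.17 Å (bond order 0.37) and C5-O4 measures 1.99 Å (bond order 0.31). On the mean the two forming bonds have come 34% of their way at the saddle point; the 342 steps of its class computed alike show a median of 34%, eight of ten between 29% and 41%: this step lies inside that span. Cut in two at their median reaction energy, -30.7 kcal/mol, these steps part so: the more downhill half has its saddle points at a median of 32%, the other half at 36%: 4 points apart, the more downhill half the less far along, but step by step the tie is weak (a correlation of +0.33 between reaction energy and progress; under +0.50): in this class the two halves do not part clearly; this step is of the less downhill half. Three classes, computed alike and ordered by their median reaction energies, each with that median and, behind it, the median of how far the bonds have come at its saddle points: 222 steps of the kind a diimide reduction of an alkene: -71.4 kcal/mol, 21%; this step's own class, 342 steps: -30.7 kcal/mol, 34%; 46 steps of the kind a 1,3-shift of a silyl group from nitrogen to oxygen: +9.2 kcal/mol, 51%. Eight of ten or more of the steps of this step's class keep within 7 points of its median; allow for as much on a next step of the class.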